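`O=[c:4]1[o:5][n:6][c:1](-[c:2]2ccc(-c3ccccc3Cl)cc2)[o:8]1`

I read the drawing. C1 carries a biphenyl group through C2, and the outer ring of that group bears a chlorine. C1 also holds O8 and N6. C4 sits between O8 and O5 and carries an exocyclic oxygen. N6 is joined to O5. That closes a five-membered ring: C1, N6, O5, C4, O8. I write the step down before anything else: `O=[c:4]1[o:5][n:6][c:1](-[c:2]2ccc(-c3ccccc3Cl)cc2)[o:8]1>>O=[C:4]=[O:5].Clc1ccccc1-c1cc[c:2]([N:6]=[C:1]=[O:8])cc1`. The step drawn here, read from left to right, is a loss of carbon dioxide from a dioxazolone to an isocyanate (the Lossen type).

Four bonds go on my list. C2-N6 forms. C2-C1, N6-O5 and C4-O8 break. So C2 moves from C1 to N6, C4 leaves with O5 and its exocyclic oxygen, and O8 stays on C1.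

The forecaster reasoned that the weak N6-O5 bond would be the trigger. It expected the barrier to come mainly from stretching that bond and from disturbing the delocalization of the ring. It reasoned that the early gain of carbon dioxide would pay back part of the cost. The forecaster expected N6-O5 and C4-O8 to lead and the aryl shift to come behind them. That would make a path in two stages through a single transition state. The forecaster pictured a bridged shift, so C2-C1 and C2-N6 should change together. It judged that the transition state would be central.

Now I follow the path. Unless something else is named, an energy here is an electronic energy at B3LYP-D3(BJ)/def2-SVP in the gas phase, and a barrier is counted from the minimum at the reactant end of the path. By bond order is meant the Wiberg bond order in the IAO basis, by charge the IAO charge. I watch C2 and N6 now. 2% into the stretch of the path in which the bonds change, the electronic energy at B3LYP-D3(BJ)/def2-SVP in the gas phase stands at 11.9 kcal/mol above the minimum at the reactant end of the path; C2-N6 is 2.39 Å long (bond order 0.01), C2-C1 is 1.50 Å long (0.99), N6-O5 is 1.47 Å long (0.94), C4-O8 is 1.50 Å long (0.85).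

Where does the transition state lie? The transition state lies at 35% of the stretch of the path in which the bonds change. The blind forecast that the transition state would be central holds: judged by how far the bond changes have come, the transition state is central. I compare N6-O5 with C2-N6 at that point. At the transition state, C2-N6 is less advanced than N6-O5.

At that saddle point the calculation finds a barrier of 42.2 kcal/mol in electronic energy above the minimum at the reactant end of the path at B3LYP-D3(BJ)/def2-SVP in the gas phase. Beside it stands a barrier of 45.1 kcal/mol in electronic energy above the minimum at the reactant end of the path at ωB97M-V/def2-TZVP//B3LYP-D3(BJ)/def2-SVP in the gas phase. On the height, the blind forecast of 32.0 kcal/mol for the barrier in electronic energy above the minimum at the reactant end of the path at B3LYP-D3(BJ)/def2-SVP in the gas phase was 10.2 kcal/mol too low.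

Do the bonds change together or one after the other? Along the path C4-O8 changes before C2-N6. I set those two bonds side by side. C4-O8 reaches half of its change at 20% of the stretch of the path in which the bonds change; C2-N6 reaches half of its change at 58% of that stretch. The blind forecast that the path would run in two stages does not hold: along the path the bonds change in one stage. For C2-C1 and C2-N6, the forecast that the two bonds would change together along the path is left without a verdict here.

Then I check C2, C1 and N6 once more. 75% into the stretch of the path in which the bonds change, the electronic energy at B3LYP-D3(BJ)/def2-SVP in the gas phase stands at 4.0 kcal/mol above the minimum at the reactant end of the path; C2-N6 is 1.57 Å long (bond order 0.79), C2-C1 is 1.79 Å long (0.28), N6-O5 is 2.55 Å long (0.00), C4-O8 is 2.46 Å long (0.02). The point at 75% of that stretch is not the path's end: its energy stands 49.6 kcal/mol above the minimum at the product end of the path. The calculation gives a -45.6 kcal/mol reaction energy in electronic energy between the minima at the two ends of the path at B3LYP-D3(BJ)/def2-SVP in the gas phase.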